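The bonds to be made and broken stand in `COC(=O)O[C:7](/[CH:5]=[N:8]/C)=[N+:4]=[N-:6]>>COC(=O)O[c:7]1[cH:5][n:8](C)[n:6][n:4]1`. One bond is made, N8-N6. None is broken: C5-C7, N8-C5 and N4-N6 are bonds in the reactant and bonds in the product, and each of them ends up inside the new ring.

What does the reactant carry? The reactant `C/[N:8]=[CH:5]/[C:7](=[N+:4]=[N-:6])OC(=O)OC` is an open chain. C7 holds three neighbours: an oxygen of the carbonate group, N4 of the diazo group, and C5. N4 bears the formal plus charge and the terminal N6 bears the formal minus charge. C5 carries one hydrogen and a double bond to N8, and N8 carries the methyl group. Read from one end to the other, the chain runs N6, N4, C7, C5, N8.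

Where can the new bond go? The two ends of that chain are N6 and N8, so a bond between them closes a ring of five atoms. The substituents keep their places: the carbonate group stays on C7, the hydrogen stays on C5 and the methyl group stays on N8.

What does the closure leave behind? The product `COC(=O)O[c:7]1[cH:5][n:8](C)[n:6][n:4]1` is a triazole, with three nitrogens in a row, N4, N6 and N8, and two carbons, C7 and C5. Its drawing bears no formal charge, whereas the drawing of the reactant bears a plus and a minus on neighbouring atoms. With the ring written in alternating bonds, C5-C7 rises to a double bond, and N8-C5 and C7-N4 drop to single bonds.

How high is the saddle point between these two structures?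

Energies are electronic, at B3LYP-D3(BJ)/def2-SVP; the barrier is counted from the minimum at the reactant end of the path; each number in a solvent rests on single points at the gas-phase geometries and is set against the gas phase; 0.5 kcal/mol or less counts as about the same. The calculation finds a barrier of 6.1 kcal/mol in the gas phase. The conductor-like model leaves the barrier unchanged to the tenth of a kcal/mol in acetonitrile and leaves it unchanged to the tenth of a kcal/mol in toluene: both count as about the same as in the gas phase. SMD lowers the barrier by 0.7 kcal/mol in acetonitrile and lowers it by 0.6 kcal/mol in toluene. For acetonitrile SMD leaves the barrier 0.7 kcal/mol below the conductor-like model's, the larger of the two gaps between the models.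

The charges are IAO charges. The labelled atoms are C7, C5, N8, N6 and N4, the five atoms of the chain as drawn, and the bonds that change at them are N8-N6, which forms, along with C5-C7, N8-C5, C7-N4 and N4-N6. Signs aside, the labelled atoms bear 0.16 e less charge at the transition state than at the reactant end of the path. Of every 100 steps computed alike whose labelled atoms bear over 0.10 e less charge, signs aside, at the transition state, acetonitrile in the conductor-like model lowers the barrier in 31, leaves it about the same in 35 and raises it in 34: this step is one of the 35 with about the same barrier; in SMD acetonitrile lowers this step's barrier.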